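`[CH2:4]=[CH:6][CH:7]=[CH2:8].C1CC1[CH:3]=[O:9]>>C1CC1[C@@H:3]1[CH2:4][CH:6]=[CH:7][CH2:8][O:9]1`

`N#C/[CH:8]=[CH:7]/[CH:6]=[CH2:4].C1CC1[CH:3]=[O:9]>>N#C[C@@H:8]1[CH:7]=[CH:6][CH2:4][C@H:3](C2CC2)[O:9]1`

The two reactions shown share their class: either one, taken from left to right as drawn, is a hetero-Diels-Alder reaction of a diene with a heterodienophile.

The single change between the two structures is the group on C8: a hydrogen in the hydrogen member, a cyano group in the cyano member. On the left-hand side of each reaction stand two molecules. One is the open-chain diene, a chain of four carbons, C4, C6, C7 and C8, with double bonds at C4-C6 and C7-C8. The other is the aldehyde, whose carbonyl carbon C3 carries a cyclopropyl ring and a double bond to O9. On the right-hand side stands one molecule, with a six-membered ring of C3, C4, C6, C7, C8 and O9. Two bonds form, C4-C3 and C8-O9, and these close the ring. C3-O9, C4-C6 and C7-C8 each drop to a single bond, and C6-C7 rises to a double bond. The changed group sits directly on an atom whose bonds change, on both sides. On the left-hand side it stands at the end of the diene chain; on the right-hand side it stands on the ring carbon that carries O9.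

A reaction energy is, for both members, the difference between the separate, relaxed molecules of the two sides, left-hand side subtracted from right-hand side; the reaction energies compared are electronic ones, for the gas phase; reactants and products keep the structures optimised at B3LYP-D3(BJ)/def2-SVP, at whichever level their energy is computed; a difference of 1.0 kcal/mol or less is too close to call; above that, the lower reaction energy is the more negative or less positive one. The hydrogen member's reaction energy at M06-2X/def2-TZVP amounts to -24.2 kcal/mol, the cyano member's to -19.0 kcal/mol: a difference of 5.2 kcal/mol, and the hydrogen member lies lower. For the reaction energy at ωB97M-V/def2-TZVP the calculation returns -24.1 kcal/mol for the hydrogen member and -19.6 kcal/mol for the cyano member; the hydrogen member's reaction energy is the lower of the two, by 4.5 kcal/mol. The difference, the cyano member's reaction energy less the hydrogen member's, is what a formal exchange would cost or give: the cyano member's reaction forwards together with the hydrogen member's backwards. From M06-2X/def2-TZVP to ωB97M-V/def2-TZVP, +0.1 kcal/mol is the shift of the hydrogen member's reaction energy and -0.6 kcal/mol that of the cyano member's; the difference was +5.2 kcal/mol and becomes +4.5 kcal/mol: a change of 0.7 kcal/mol. For 527 pairs from 530 reactions of the class, 0.2 kcal/mol is the median size of a difference's change, 0.7 kcal/mol that of a reaction energy's shift; in eight pairs out of ten the change is 0.5 kcal/mol or less; a lower member is named at M06-2X/def2-TZVP in 373 pairs; at ωB97M-V/def2-TZVP that member stays lower in 354, gives way in none, and the call is too close in 19; that count includes this pair. Given a further pair from this class, take the difference at ωB97M-V/def2-TZVP to be its value at M06-2X/def2-TZVP: within 0.5 kcal/mol of that value eight times out of ten; of the 373 ranked pairs the ranking survives in 354; for a single reaction energy the median shift is 0.7 kcal/mol, two times the difference's 0.2 kcal/mol or more; the accuracy of either level is not what these counts test. The rule, applied to this pair, misses by 0.7 kcal/mol, outside the 0.5 kcal/mol allowed; the ranking is the same both times: the hydrogen member lies lower at M06-2X/def2-TZVP and at ωB97M-V/def2-TZVP.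

How often such an estimate holds was counted on some computed cases of the class; for further cases it may hold less often.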